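`CC(=O)/[CH:5]=[N+:9](/C)[O-:1].FC(F)(F)C(F)(F)[CH:8]=[CH2:7]>>CC(=O)[C@H:5]1[N:9](C)[O:1][C@H:8](C(F)(F)C(F)(F)F)[CH2:7]1`

`CC(=O)/[CH:5]=[N+:9](/C)[O-:1].N#CC[CH:8]=[CH2:7]>>CC(=O)[C@@H:5]1[N:9](C)[O:1][C@@H:8](CC#N)[CH2:7]1`

The two reactions drawn here belong to one class: read from left to right, each is a 1,3-dipolar cycloaddition of a nitrone to an alkene.

The nitrone is the same in both reactions. Its reacting chain is C5, N9, O1: C5 is double-bonded to N9, N9 carries a formal positive charge and a methyl group, and O1 carries a formal negative charge. C5 holds one hydrogen and an acetyl group, which stays intact throughout. The partner is a terminal alkene in each case, with the double bond C7-C8. C7 is an unsubstituted methylene end; C8 holds one hydrogen and one substituent.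

The bond changes are common to both reactions. Two bonds form, C5-C7 and O1-C8. Nothing breaks outright: C5-N9 drops to a single bond, and C7-C8 drops to a single bond.

The one change between the reactions is the substituent on C8. In the pentafluoroethyl member it is a two-carbon chain carrying five fluorines. In the cyanomethyl member it is a methylene carrying a cyano group. Either group is bonded directly to C8, a reacting atom that gains a bond to O1.

Each product is a saturated ring of five atoms, running C5, N9, O1, C8, C7. The acetyl group stays on C5, the methyl group on N9 and the varied group on C8. N9 is neutral in the ring, and C5 and C8 are stereocentres as drawn.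

For either member a barrier is the height above the separated molecules; each structure is the one optimised at B3LYP-D3(BJ)/def2-SVP, whatever the level of its energy; the numbers compared are electronic energies in the gas phase; a gap is called only where it is larger than 1.0 kcal/mol.

At B3LYP-D3(BJ)/def2-SVP the barrier is 6.1 kcal/mol for the pentafluoroethyl member and 7.2 kcal/mol for the cyanomethyl member; the pentafluoroethyl member's is the lower by 1.1 kcal/mol.

At ωB97M-V/def2-TZVP, the pentafluoroethyl member has a barrier of 12.2 kcal/mol and the cyanomethyl member one of 11.8 kcal/mol; the gap, 0.4 kcal/mol, is too close to call.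

Going from B3LYP-D3(BJ)/def2-SVP to ωB97M-V/def2-TZVP, the barrier of the pentafluoroethyl member moves by +6.1 kcal/mol, that of the cyanomethyl member by +4.6 kcal/mol; the gap between the two, counted as the cyanomethyl member's barrier less the pentafluoroethyl member's, changes from +1.1 kcal/mol to -0.4 kcal/mol, by 1.5 kcal/mol.

For the 153 pairs counted in this class, which 197 reactions make up, the median size of a barrier's move is 5.3 kcal/mol, that of a gap's move 0.6 kcal/mol; 1.2 kcal/mol or less is the move of eight gaps in ten; counted over the 94 pairs whose gap is called at B3LYP-D3(BJ)/def2-SVP: the same order at ωB97M-V/def2-TZVP in 70, the other order in none, too close to call in 24; the count takes in this pair too.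

With a further pair of the class in view, take the gap at B3LYP-D3(BJ)/def2-SVP as the estimate of the gap at ωB97M-V/def2-TZVP, usually to within 1.2 kcal/mol; against a gap's 0.6 kcal/mol, a barrier's own median move is 5.3 kcal/mol: twice as much or more; what is counted is what the change of level does to a pair's gap, not the error of either level.

For this pair the gap's move is 1.5 kcal/mol: beyond the 1.2 kcal/mol that covers eight cases of ten; the pair's order, called at B3LYP-D3(BJ)/def2-SVP, comes too close to call at ωB97M-V/def2-TZVP.

How often such an estimate holds was counted on some computed cases of the class; for further cases it may hold less often.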